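Let us start from what is drawn. The diene of the methyl member is `C[C:4]([CH:7]=[CH2:5])=[CH2:9]`, that of the trimethylsilyl member is `C[Si](C)(C)[C:4]([CH:7]=[CH2:5])=[CH2:9]`, and both meet the same nitroalkene, `O=[N+]([O-])[CH:2]=[CH2:8]`. The whole step for the methyl member reads `C[C:4]([CH:7]=[CH2:5])=[CH2:9].O=[N+]([O-])[CH:2]=[CH2:8]>>C[C:4]1=[CH:7][CH2:5][CH2:8][C@@H:2]([N+](=O)[O-])[CH2:9]1`. Two bonds form, C5-C8 and C9-C2, and the reacting atoms make a ring of six atoms at an endo transition state. The group that we change sits on C4. C4 itself takes no new bond; it is the neighbour of C9, and C9 is the end of the diene that bonds to C2, the carbon that bears the nitro group. The other new bond, C5-C8, stands at the opposite end of the diene.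

What would one say from the structures alone? The forecaster reasoned that positive charge would build up in the diene, but mistakenly placed it chiefly on C4; with the electrophilic C8 bonding to C5, that charge belongs mainly on C7 and C9. On its mistaken premise, the forecaster thought that a methyl group on C4 would steady such a charge well. The forecaster argued that silicon would help a charge on the neighbouring carbon and would give little help to a charge on its own carbon. It reasoned that the size of the silyl group would add to the barrier, and that extra contact with the nitroalkene would give back only a part. The forecaster expected the methyl member to have the lower barrier, with a clear gap between the two.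

Before any energy goes on the board, our convention: the level is ωB97M-V/def2-TZVP//B3LYP-D3(BJ)/def2-SVP in the gas phase and the energies are given in electronic energy, unless something else is named; a barrier is counted from the separated molecules. On which member comes to which barrier, the blind forecast that the methyl member would have the lower barrier does not hold: the barrier in electronic energy above the separated molecules at ωB97M-V/def2-TZVP//B3LYP-D3(BJ)/def2-SVP in the gas phase for the trimethylsilyl member, 11.7 kcal/mol, is lower than that for the methyl member, 15.1 kcal/mol. The blind forecast of 1.5 kcal/mol for the gap by which the methyl member would lie below the other, both barriers taken in electronic energy above the separated molecules at ωB97M-V/def2-TZVP//B3LYP-D3(BJ)/def2-SVP in the gas phase, came out 4.9 kcal/mol too large. Written as a difference between the members, the barrier in electronic energy above the separated molecules at ωB97M-V/def2-TZVP//B3LYP-D3(BJ)/def2-SVP in the gas phase of the trimethylsilyl member lies 3.4 kcal/mol below that of the methyl member.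

Now the transition states, and we begin with the bond beside the changed group, C9-C2, set against its partner. In the optimised structure, C5-C8 at the transition state of the methyl member, 2.12 Å, is shorter than C9-C2, 2.44 Å. With silicon on C4, C9-C2 at the transition state of the trimethylsilyl member, 2.46 Å, is longer than C5-C8, 2.14 Å. For the progress of the bonds we need one more convention: the bond orders are of Wiberg's kind, in the IAO basis, at B3LYP-D3(BJ)/def2-SVP. By that count, at the transition state of the methyl member, C9-C2 is less advanced than C5-C8, and at the transition state of the trimethylsilyl member, C5-C8 is further along than C9-C2. Set side by side, the two members are about the same in the C5-C8 distance, the C9-C2 distance, the share of its change in bond order that C5-C8 has made and the share of its change in bond order that C9-C2 has made, all at the transition state. As for the place on the path, the transition state is early in both members. Where the step ends, the reaction energy in electronic energy between the separate, relaxed molecules of the two sides at ωB97M-V/def2-TZVP//B3LYP-D3(BJ)/def2-SVP in the gas phase for the trimethylsilyl member, -53.2 kcal/mol, is lower than that for the methyl member, -51.3 kcal/mol. At the geometry's own level, the barrier in electronic energy above the separated molecules at B3LYP-D3(BJ)/def2-SVP in the gas phase for the methyl member, 7.2 kcal/mol, is higher than that for the trimethylsilyl member, 2.7 kcal/mol.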